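`[F:7][C:8][F:2].CC(C)(CC#N)[C:4]#[CH:9]`

C8-C9 and C8-C4 are the two bonds to make in `[F:7][C:8][F:2].CC(C)(CC#N)[C:4]#[CH:9]>>CC(C)(CC#N)[C:4]1=[CH:9][C@@:8]1([F:7])[F:2]`, and the drawing has none to break.

The step drawn here, read from left to right, is an addition of a singlet carbene to an alkyne (a cyclopropene forms).

What are the two molecules? One is `[F:7][C:8][F:2]`, difluorocarbene, in which C8 carries F7 and F2 and has no third substituent. The other is `[CH:9]#[C:4]C(C)(C)CC#N`, a terminal alkyne whose triple bond joins C4 and C9.

What sits at the alkyne carbons? C9 carries a hydrogen. C4 carries a quaternary carbon, which bears two methyl groups and a methylene group with the cyano group at its end.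

What is new in the product `CC(C)(CC#N)[C:4]1=[CH:9][C:8]1([F:7])[F:2]`? It holds a three-membered ring of C4, C8 and C9. C9-C4, a triple bond in the alkyne, is the double bond of this ring. C8 now bears F7 and F2 beside its two ring bonds, C9 bears its hydrogen, and C4 bears the quaternary carbon.

Measured from the separated molecules, the two barriers share one level, B3LYP-D3(BJ)/def2-SVP in the gas phase, which also gave geometries and harmonic frequencies; in this class two molecules meet at the saddle point.

To the electronic barrier is added the change in zero-point energy, the energy that a molecule's vibrations keep even at absolute zero.

This step's barrier: 4.4 kcal/mol in electronic energy, 5.1 kcal/mol with zero-point energy; the correction is +0.7 kcal/mol.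

The class is counted over 94 steps: their median correction is +0.8 kcal/mol, and four in five of them fall between +0.6 kcal/mol and +0.9 kcal/mol; the step told here lies inside that range.

The rule to carry over: electronic barrier plus 0.8 kcal/mol gives the barrier with zero-point energy, within 0.2 kcal/mol for at least four in five counted steps.

Applied here the rule yields 5.2 kcal/mol, the calculation 5.1 kcal/mol; that leaves 0.1 kcal/mol, which is inside the margin. This step's electronic barrier is better taken from ωB97M-V/def2-TZVP, which on the same geometries gives 11.4 kcal/mol.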